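`C[C:1]1=[CH:9][C:7](O)(O)[C:6]1=O`

The bonds that change lie in a ring of four carbon atoms: C1, C9, C7 and C6. In the reactant `C[C:1]1=[CH:9][C:7](O)(O)[C:6]1=O` C1 carries a methyl group and is drawn with a double bond to C9, C7 carries two hydroxyl groups, and C6 is the carbonyl carbon. At the saddle point these four reacting atoms still form a ring of four atoms.

What happens to this ring? In the product `C[C:1](=[C:6]=O)[CH:9]=[C:7](O)O` it is open. C7-C6 breaks. C7-C9 rises to a double bond, C1-C9 drops to a single bond, and C6-C1 rises to a double bond. C6 then holds two double bonds, one to C1 and one to its oxygen, while C7 keeps both hydroxyl groups at the end of a chain.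

How high is the climb to this opening, and where does the path end? An energy needs a convention: the level is B3LYP-D3(BJ)/def2-SVP in the gas phase and the energies are given in electronic energy, unless something else is named; a barrier is counted from the minimum at the reactant end of the path. For the opening of the ring the calculation gives a barrier of 29.8 kcal/mol in electronic energy above the minimum at the reactant end of the path at B3LYP-D3(BJ)/def2-SVP in the gas phase. For the whole step it gives a reaction energy of -7.2 kcal/mol in electronic energy between the minima at the two ends of the path at B3LYP-D3(BJ)/def2-SVP in the gas phase.

What does the dispersion term do here? The same functional taken bare gives a barrier of 30.1 kcal/mol in electronic energy above the minimum at the reactant end of the path at B3LYP/def2-SVP//B3LYP-D3(BJ)/def2-SVP in the gas phase. According to the calculation, at B3LYP-D3(BJ)/def2-SVP, in electronic energy, the D3(BJ) dispersion term moves the barrier, counted from the minimum at the reactant end of the path, by 0.3 kcal/mol, which counts as about the same. The energy of the step comes out as a reaction energy of -6.9 kcal/mol in electronic energy between the minima at the two ends of the path at B3LYP/def2-SVP//B3LYP-D3(BJ)/def2-SVP in the gas phase.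

What does the next functional give, with its own basis set? The calculation finds a barrier of 34.7 kcal/mol in electronic energy above the minimum at the reactant end of the path at M06-2X/def2-TZVP//B3LYP-D3(BJ)/def2-SVP in the gas phase. By the calculation, going from B3LYP-D3(BJ)/def2-SVP to M06-2X/def2-TZVP//B3LYP-D3(BJ)/def2-SVP, in electronic energy in the gas phase, raises the barrier, counted from the minimum at the reactant end of the path, by 4.9 kcal/mol. For the step it gives a reaction energy of -5.6 kcal/mol in electronic energy between the minima at the two ends of the path at M06-2X/def2-TZVP//B3LYP-D3(BJ)/def2-SVP in the gas phase.

And the third functional? Here the calculation gives a barrier of 35.7 kcal/mol in electronic energy above the minimum at the reactant end of the path at ωB97M-V/def2-TZVP//B3LYP-D3(BJ)/def2-SVP in the gas phase, and for the step a reaction energy of -2.7 kcal/mol in electronic energy between the minima at the two ends of the path at ωB97M-V/def2-TZVP//B3LYP-D3(BJ)/def2-SVP in the gas phase. By the calculation, going from B3LYP-D3(BJ)/def2-SVP to ωB97M-V/def2-TZVP//B3LYP-D3(BJ)/def2-SVP, in electronic energy in the gas phase, raises the barrier, counted from the minimum at the reactant end of the path, by 6.0 kcal/mol.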